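Groups at the reacting atoms, read from `CC[C:8](/[CH:3]=[N:6]/C[Si](C)(C)C)=[N+:7]=[N-:1]>>CC[c:8]1[cH:3][n:6](C[Si](C)(C)C)[n:1][n:7]1`: C8 carries an ethyl group, C3 carries one hydrogen, and N6 carries a trimethylsilylmethyl group through its methylene carbon. The step drawn here, read from left to right, is a ring closure of an alpha-diazoimine to a 1,2,3-triazole. The reactant is one open chain with no ring anywhere. C8 is the diazo carbon: N7 is the inner diazo nitrogen with a formal plus charge, and N1 is the terminal one with a formal minus charge. C3 is the imine carbon, singly bonded to C8 and doubly bonded to N6. The new bond is N6-N1, from the imine nitrogen to the terminal diazo nitrogen. C3-C8 gains double-bond character, and N6-C3 drops to a single bond. The formal charges are gone in the product, which is a five-membered ring of C8, C3, N6, N1 and N7, with three nitrogens in a row. N6 is now a ring nitrogen bonded to N1 and bearing the trimethylsilylmethyl group. Counted from the reactant at its lowest located minimum: electronic energies, gas phase, geometries from B3LYP-D3(BJ)/def2-SVP throughout. 9.4 kcal/mol at B3LYP-D3(BJ)/def2-SVP, 10.4 kcal/mol at ωB97M-V/def2-TZVP: this step's barrier moves by +1.0 kcal/mol between the two. For that change the class's median is +2.0 kcal/mol over 92 steps computed alike; eight of ten lie between +0.6 kcal/mol and +2.6 kcal/mol; this step lies inside that span. The class's median added to the barrier at B3LYP-D3(BJ)/def2-SVP estimates the barrier at ωB97M-V/def2-TZVP for a next step computed alike, 1.4 kcal/mol being the allowance: eight of ten or more of the counted steps lay inside. The bare distance between this step's two barriers is 1.0 kcal/mol; adding the median gives 11.4 kcal/mol and leaves 1.0 kcal/mol: within the allowance. The 92 steps counted do not include this step.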